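What sits at the reacting atoms? Look at the drawing, `N=[C:8]=[CH:6][CH3:3]>>[H]/N=[CH:8]/[CH:6]=[CH2:3]`: C6 carries one hydrogen and a methyl group, C3, and C8 carries a nitrogen with one hydrogen of its own. The class of this step gathers steps that start from one molecule, drawn from a public data set and recomputed alike, in each of which, as here, a carbon-hydrogen bond forms, a carbon-hydrogen bond breaks, a carbon-carbon single bond becomes a double bond and a carbon-carbon double bond becomes a single bond. Membership goes by the changing bonds and by which of them share an atom, not by what else the molecule bears; the largest member has 8 non-hydrogen atoms. What do you have in front of you? A ketenimine, an open chain of four heavy atoms, with C8 between two double bonds, one to C6 and one to the nitrogen, and with no hydrogen on it. C3 holds three hydrogens, and H3 is the one that moves. Where does H3 go? It leaves C3 and lands on C8, and these two carbons are both bonded to C6. C3-H3 breaks, C8-H3 forms, C3-C6 rises to a double bond and C6-C8 drops to a single bond. At the saddle point the reacting atoms H3, C3, C6 and C8 form a ring of four atoms. What is new in the product? You now have an unsaturated imine: C8 bears the former H3 beside its double bond to the nitrogen, and C3 is a methylene end with two hydrogens. The geometries come from B3LYP-D3(BJ)/def2-SVP; the barriers, electronic energies in the gas phase, count from the minimum at the reactant end of the path. The barrier of this step: 72.6 kcal/mol at B3LYP-D3(BJ)/def2-SVP; 75.8 kcal/mol at ωB97M-V/def2-TZVP; the move, +3.2 kcal/mol. For that change the class's median is +2.6 kcal/mol over 194 steps computed alike; eight of ten lie between +1.6 kcal/mol and +4.5 kcal/mol; this step lies inside that span. Take the barrier at B3LYP-D3(BJ)/def2-SVP of a next step computed alike and add the median of its class; the barrier at ωB97M-V/def2-TZVP should lie within 1.9 kcal/mol of that: it held in eight of ten or more of these steps. On this step itself the barrier at B3LYP-D3(BJ)/def2-SVP lies 3.2 kcal/mol from the one at ωB97M-V/def2-TZVP; the median added brings it to 75.2 kcal/mol, 0.6 kcal/mol away: within the allowance. The 194 steps counted include this step.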